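I look at the drawing before anything else: `O(c1c(OC)c(OC)c2[nH]cc(c2c1)Cc1ccc(c([c:3]1)OC[CH:9]=[CH2:8])OC)C>>[C@H:9]1([c:3]2c(ccc(c2OC1)OC)Cc1c[nH]c2c1cc(OC)c(c2OC)OC)[CH2:8]`. C3 carries the radical on the benzene ring. One neighbour of C3 bears the allyloxy group. Its inner alkene carbon is C9 and its terminal carbon is C8. The other neighbour of C3 bears the methylene link to the indole. The change drawn is an attack of an aryl radical on an allyl group that makes a five-membered ring. I commit to the bond changes. C9-C3 forms. C8-C9 drops to a single bond. In the product, C8 carries the radical.

What should the barrier be, and how long should the forming bond be? The forecaster reasoned that an aryl sigma radical was very reactive because its unpaired electron gained no delocalisation. The forecaster argued that a strong sigma bond replacing a weak pi bond would make the transition state early. It reasoned that the short tether would aim the in-plane orbital at the alkene. The forecaster thought the compressed attack angle would add a little to the intrinsic barrier. Freezing the allyl rotations should then add an entropy cost to the free energy. The early transition state should keep the forming bond long, though the tether should pull it in slightly.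

Now the structures. The alkene in the reactant shows a C8-C9 separation of 1.32 Å in the path's first minimum. The two reacting bonds show C9-C3 measuring 2.33 Å at the transition state and C8-C9 measuring 1.34 Å at the saddle point. The forecast of 2.30 Å for C9-C3 was 0.03 Å too short. The new ring shows C9-C3 measuring 1.53 Å at the path's product end, alongside C8-C9 measuring 1.49 Å in the path's last minimum.

How high is the climb? For the energies, the scale is gas-phase free energy (298 K and 1 atm, low modes treated after Grimme), from the minimum at the start of the path. OrbMol v2 (a neural network potential) supplied the coordinates and energies. This closure has a barrier that comes to 3.9 kcal/mol. The blind guess of 5.5 kcal/mol for the barrier turned out 1.6 kcal/mol too high. Where does the step end? I write down a reaction energy of -32.9 kcal/mol between the two end minima. The path started from a single initial conformer. The potential approximates ωB97M-V/def2-TZVPD.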